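`COC(=O)[N:9]=[N+:5]=[N-:3].C/[CH:4]=[CH:2]/C1OCCO1`

Three nitrogen atoms make up the azide. N9 is bonded to the carbonyl carbon of a methyl ester group, N5 is the central atom, and N3 is the terminal atom. The alkene has two carbon atoms joined by a double bond, and each of them carries one hydrogen. C4 carries a methyl group. C2 carries a ring, attached through the ring carbon that stands between two oxygen atoms. That ring has five members, two oxygen atoms and three carbon atoms, and it is drawn unchanged on both sides of the reaction. The left side shows two separate molecules and the right side shows one. The reaction as drawn is `COC(=O)[N:9]=[N+:5]=[N-:3].C/[CH:4]=[CH:2]/C1OCCO1>>COC(=O)[N:9]1[N:5]=[N:3][C@H:2](C2OCCO2)[C@H:4]1C`. The step drawn here, read from left to right, is a 1,3-dipolar cycloaddition of an azide to an alkene. Two bonds form. N9-C4 forms between the nitrogen that bears the ester group and the carbon that bears the methyl group. N3-C2 forms between the terminal nitrogen and the carbon that bears the ring. C4-C2 drops to a single bond, and N9-N5 drops to a single bond as well. The product holds a new ring of five members. Its atoms are N9, N5, N3, C2 and C4, with the ester group on N9 and the methyl group on C4.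

Energies and bond orders come next. The setting, unless another is named: electronic energy, B3LYP-D3(BJ)/def2-SVP, the gas phase, with a barrier measured from the complex of the two partners. For the bonds, the bond orders are of Wiberg's kind, in the IAO basis. In the calculation, the distances N9-C4 and N3-C2 are the ones to read. 2% of the way along the stretch of the path in which the bonds change, the electronic energy at B3LYP-D3(BJ)/def2-SVP in the gas phase lies 14.6 kcal/mol above the complex of the two partners; N9-C4 measures 2.50 Å (bond order 0.06), N3-C2 measures 2.68 Å (0.05). Where on the path does the transition state lie? The transition state lies at 42% of the stretch of the path in which the bonds change. How high does it stand? The calculation gives a barrier that comes to 21.1 kcal/mol above the complex of the two partners, in electronic energy at B3LYP-D3(BJ)/def2-SVP in the gas phase. Beside it stands a barrier that comes to 25.4 kcal/mol above the complex of the two partners, in electronic energy at ωB97M-V/def2-TZVP//B3LYP-D3(BJ)/def2-SVP in the gas phase. How much of the change in the two forming bonds has taken place at that saddle point? The two forming bonds have made 31% of their change in bond order at the transition state, on average: by that measure (under 40% early, over 60% late) it is early; where it lies on the way, in per cent of the stretch, is another measure. The path runs in one stage.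

N9, C4, N3 and C2 are again the atoms to read. 99% of the way along the stretch of the path in which the bonds change, the electronic energy at B3LYP-D3(BJ)/def2-SVP in the gas phase lies 10.7 kcal/mol below the complex of the two partners; N9-C4 measures 1.61 Å (bond order 0.87), N3-C2 measures 1.52 Å (0.95). The path goes on beyond the point at 99% of that stretch: the energy there is still 13.8 kcal/mol above the minimum at the product end of the path. The step has a reaction energy of -24.5 kcal/mol between the minima at the two ends of the path, in electronic energy at B3LYP-D3(BJ)/def2-SVP in the gas phase.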